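`O=[N+]([O-])c1ccc([N:3]=[N+:4]=[N-:7])cc1.c1coc([C:9]#[CH:8])n1`

I start with the groups. The azide's N3 carries a benzene ring, and that ring has a nitro group para to N3. The alkyne's C9 carries an oxazole ring, joined through the ring carbon between oxygen and nitrogen. Its partner C8 carries only a hydrogen. The terminal azide nitrogen is N7. Here is the step as drawn: `O=[N+]([O-])c1ccc([N:3]=[N+:4]=[N-:7])cc1.c1coc([C:9]#[CH:8])n1>>O=[N+]([O-])c1ccc(-[n:3]2[n:4][n:7][cH:8][c:9]2-c2ncco2)cc1`

As drawn, from left to right, this step is a 1,3-dipolar cycloaddition of an azide to an alkyne.

I read off what must happen. Two bonds form: N3-C9 and N7-C8. The product has a five-membered ring, with the benzene ring on N3 and the oxazole ring on the neighbouring C9. That settles the structures, so I turn to the energies. The saddle point and the minima on both sides were optimised at B3LYP-D3(BJ)/def2-SVP. Every other level is a single point on those geometries. The level is B3LYP-D3(BJ)/def2-SVP in the gas phase, the energies are given in electronic energy and a barrier is counted from the separated molecules, unless something else is named.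

I have three questions. How high is the saddle point at the geometry's own level? What does each other level give for this same saddle point? How far does each stand from the reference?

I begin at home, where the calculation has a barrier of 12.1 kcal/mol at B3LYP-D3(BJ)/def2-SVP in the gas phase, in electronic energy, above the separated molecules. Now I go through the single points, one name at a time. The first shows a barrier of 19.7 kcal/mol at B3LYP/def2-SVP//B3LYP-D3(BJ)/def2-SVP in the gas phase, in electronic energy, above the separated molecules. I change the basis set and find a barrier of 10.3 kcal/mol at B3LYP-D3(BJ)/6-31G(d)//B3LYP-D3(BJ)/def2-SVP in the gas phase, in electronic energy, above the separated molecules. Then I move to another functional, with a barrier of 17.6 kcal/mol at ωB97X-D/6-311+G(d,p)//B3LYP-D3(BJ)/def2-SVP in the gas phase, in electronic energy, above the separated molecules. With its second basis set I get a barrier of 20.1 kcal/mol at ωB97X-D/def2-TZVP//B3LYP-D3(BJ)/def2-SVP in the gas phase, in electronic energy, above the separated molecules. The final name on my list brings a barrier of 18.4 kcal/mol at ωB97M-V/def2-TZVP//B3LYP-D3(BJ)/def2-SVP in the gas phase, in electronic energy, above the separated molecules.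

What about the other end of the path? I keep the same order. The geometry's own level has a -71.2 kcal/mol reaction energy at B3LYP-D3(BJ)/def2-SVP in the gas phase, in electronic energy, between the separate, relaxed molecules of the two sides. The first single point has a -64.1 kcal/mol reaction energy at B3LYP/def2-SVP//B3LYP-D3(BJ)/def2-SVP in the gas phase, in electronic energy, between the separate, relaxed molecules of the two sides. The next one brings a -73.1 kcal/mol reaction energy at B3LYP-D3(BJ)/6-31G(d)//B3LYP-D3(BJ)/def2-SVP in the gas phase, in electronic energy, between the separate, relaxed molecules of the two sides. I write down a -72.7 kcal/mol reaction energy at ωB97X-D/6-311+G(d,p)//B3LYP-D3(BJ)/def2-SVP in the gas phase, in electronic energy, between the separate, relaxed molecules of the two sides. Beside it goes a -70.4 kcal/mol reaction energy at ωB97X-D/def2-TZVP//B3LYP-D3(BJ)/def2-SVP in the gas phase, in electronic energy, between the separate, relaxed molecules of the two sides. I close this list with a -71.6 kcal/mol reaction energy at ωB97M-V/def2-TZVP//B3LYP-D3(BJ)/def2-SVP in the gas phase, in electronic energy, between the separate, relaxed molecules of the two sides.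

Back to the saddle point, for the third question. I take the shifts one by one. To begin, with B3LYP-D3(BJ)/def2-SVP as the reference, B3LYP/def2-SVP//B3LYP-D3(BJ)/def2-SVP gives a barrier, counted from the separated molecules, that is 7.6 kcal/mol higher, in electronic energy in the gas phase. Then, with B3LYP-D3(BJ)/def2-SVP as the reference, B3LYP-D3(BJ)/6-31G(d)//B3LYP-D3(BJ)/def2-SVP gives a barrier, counted from the separated molecules, that is 1.8 kcal/mol lower, in electronic energy in the gas phase. I go on to the third: with B3LYP-D3(BJ)/def2-SVP as the reference, ωB97X-D/6-311+G(d,p)//B3LYP-D3(BJ)/def2-SVP gives a barrier, counted from the separated molecules, that is 5.5 kcal/mol higher, in electronic energy in the gas phase. For the fourth, with B3LYP-D3(BJ)/def2-SVP as the reference, ωB97X-D/def2-TZVP//B3LYP-D3(BJ)/def2-SVP gives a barrier, counted from the separated molecules, that is 8.0 kcal/mol higher, in electronic energy in the gas phase. One remains, and with B3LYP-D3(BJ)/def2-SVP as the reference, ωB97M-V/def2-TZVP//B3LYP-D3(BJ)/def2-SVP gives a barrier, counted from the separated molecules, that is 6.3 kcal/mol higher, in electronic energy in the gas phase.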